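Two methyl groups and a furan ring stand on or beside the reacting atoms of this step: `C/[CH:6]=[CH:8]\[CH:1]=[O:3].C/[CH:9]=[CH:5]\c1ccco1>>C[C@H:6]1[CH:8]=[CH:1][O:3][C@H:5](c2ccco2)[C@@H:9]1C`. In the aldehyde, a methyl group sits on C6, one end of the double bond between C6 and C8, while C8 is joined to the carbonyl carbon C1, which carries O3. In the other molecule, the double bond between C9 and C5 carries a methyl group on C9 and the furan ring on C5. Two bonds form: C6-C9 joins the two carbons that bear methyl groups, and O3-C5 joins the carbonyl oxygen to the carbon that bears the furan ring. C6-C8, C1-O3 and C9-C5 each drop to a single bond, and C8-C1 rises to a double bond. The product is a six-membered ring containing one oxygen atom, with the furan ring on C5 and methyl groups on the neighbouring carbons C6 and C9.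

The step drawn here, read from left to right, is a hetero-Diels-Alder reaction of a heterodiene with an alkene.

The saddle point and the minima on both sides were optimised at B3LYP-D3(BJ)/def2-SVP in gas phase, and each other level discussed here is a single point on those geometries. At the saddle point, the reacting atoms form a ring of six atoms, and its shape is endo, with methyl as the reference group. How high is the barrier at each level? What reaction energy does each level assign to the step? And how far does each barrier lie from the one at the level of the optimisation?

For the energies that follow, unless the sentence names something else, read every energy as electronic energy at B3LYP-D3(BJ)/def2-SVP in the gas phase and every barrier as measured from the separated molecules. The optimised structures yield a barrier of 19.7 kcal/mol at B3LYP-D3(BJ)/def2-SVP in the gas phase, in electronic energy, above the separated molecules. One single point on these geometries gives a barrier of 28.6 kcal/mol at B3LYP/6-31G(d)//B3LYP-D3(BJ)/def2-SVP in the gas phase, in electronic energy, above the separated molecules. The other returns a barrier of 24.1 kcal/mol at M06-2X/6-311+G(d,p)//B3LYP-D3(BJ)/def2-SVP in the gas phase, in electronic energy, above the separated molecules.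

Now the step as a whole, from the two molecules to the ring. The optimised structures yield a reaction energy of -24.8 kcal/mol at B3LYP-D3(BJ)/def2-SVP in the gas phase, in electronic energy, between the separate, relaxed molecules of the two sides. The corresponding single points provide a reaction energy of -15.8 kcal/mol at B3LYP/6-31G(d)//B3LYP-D3(BJ)/def2-SVP in the gas phase, in electronic energy, between the separate, relaxed molecules of the two sides. The remaining calculation arrives at a reaction energy of -30.5 kcal/mol at M06-2X/6-311+G(d,p)//B3LYP-D3(BJ)/def2-SVP in the gas phase, in electronic energy, between the separate, relaxed molecules of the two sides.

That leaves the barriers, set against the one from the optimisation. From B3LYP-D3(BJ)/def2-SVP to B3LYP/6-31G(d)//B3LYP-D3(BJ)/def2-SVP the barrier, counted from the separated molecules, rises by 8.9 kcal/mol; both barriers are in electronic energy in the gas phase. From B3LYP-D3(BJ)/def2-SVP to M06-2X/6-311+G(d,p)//B3LYP-D3(BJ)/def2-SVP the barrier, counted from the separated molecules, rises by 4.4 kcal/mol; both barriers are in electronic energy in the gas phase.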